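`N[CH:1]=[CH2:3].O=[C:12](NO)[CH2:9]O>>N[CH:1]([CH2:3][C:12](=O)NO)[CH2:9]O` is the first reaction, and `NCC=[CH2:10].O=[C:11]=[NH:2]>>NC/C=[CH:10]/[C:11](=O)[NH2:2]` is the second reaction. Question to carry through these notes: of the enamine that inserts its double bond into a carbon-carbon bond of a hydroxamic acid and the allylamine that hands a vinylic hydrogen to isocyanic acid while bonding to its carbon, which has the higher barrier in electronic energy, and is it still the same one in the final free energy?

Start with the molecules of the first reaction. `N[CH:1]=[CH2:3]` is vinylamine, an enamine: the amino group sits on C1, and C1 is doubly bonded to the methylene end C3. It has five bonds to hydrogen. `O=[C:12](NO)[CH2:9]O` is a hydroxamic acid. Its carbonyl carbon C12 bears the carbonyl oxygen, a nitrogen that carries a hydroxyl group, and the methylene carbon C9, which has a hydroxyl group of its own. Again five bonds to hydrogen: two on carbon, one on nitrogen, two on oxygen.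

What changes: C1-C9 forms and C3-C12 forms, so each alkene carbon picks up one carbon partner. C9-C12 breaks, which is the link between the hydroxymethyl group and the carbonyl carbon. C1-C3 drops to a single bond. Read as a whole, the two alkene carbons end up between C9 and C12. The reacting atoms C1, C3, C12 and C9 form a ring of four at the saddle point, all of them carbon. In the product `N[CH:1]([CH2:3][C:12](=O)NO)[CH2:9]O` the carbon C1 holds the amino group, the hydroxymethyl group, one hydrogen and C3, four different substituents. C3 is now a methylene link to the hydroxamic acid group, which is otherwise untouched. Every hydrogen stays on the atom where it started.

Now the molecules of the second reaction. `NCC=[CH2:10]` is allylamine: an aminomethyl group on an alkene whose terminal carbon C10 carries H10. Seven bonds to hydrogen. `O=[C:11]=[NH:2]` is isocyanic acid: C11 is doubly bonded to oxygen on one side and to N2 on the other, and N2 carries the molecule's one hydrogen.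

What changes: C11-C10 forms, joining the alkene terminus to the central carbon of the isocyanic acid. N2-H10 forms and C10-H10 breaks, so H10 goes from carbon to nitrogen. C11-N2 drops to a single bond. The reacting atoms C10, H10, N2 and C11 form a ring of four at the saddle point. In the product `NC/C=[CH:10]/[C:11](=O)[NH2:2]` there is a primary amide that was absent at the start: C11 keeps its oxygen, N2 has two hydrogens, and C11 is attached directly to C10. The alkene is still drawn double, with a trans arrangement, and the aminomethyl group is unchanged.

Alike, from the drawings: each pair is an alkene bearing a primary amine plus a partner with a carbon doubly bonded to oxygen. In each, two bonds form, one breaks, one double bond becomes single, and the changing bonds close a ring of four. Each gives a single open-chain product. Different, from the drawings: the enamine's alkene is used up while the allylamine's alkene survives. The bond that is given up joins two carbons in one case and a carbon to a hydrogen in the other. The amino group is directly on the alkene in one case and a methylene away in the other. The hydroxamic acid brings two hydroxyl groups, and isocyanic acid brings none. Nine heavy atoms stand against seven.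

Sorting the pair by what goes in, what comes out and which atoms take part, one or more of the bonds that form or break in the second reaction end at a hydrogen atom, in the first reaction none does; both start from two molecules and end as one.

The level is ωB97M-V/def2-TZVP on geometries from B3LYP-D3(BJ)/def2-SVP in the gas phase throughout; each barrier is counted from the separated molecules. A frequency calculation at B3LYP-D3(BJ)/def2-SVP gives the zero-point and thermal terms; the temperature is 298.15 K.

The barrier of the first reaction, kind by kind, in kcal/mol: 58.2 (electronic energy), 59.5 (with zero-point energy), 58.4 (enthalpy), 72.4 (free energy, harmonic, 1 atm), 70.7 (free energy, low modes after Grimme, 1 M).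

The second reaction's barrier in kcal/mol: electronic energy 59.5; with zero-point energy 59.1; enthalpy 58.1; free energy (harmonic, 1 atm) 70.0; free energy (low modes after Grimme, 1 M) 68.5.

From 1 atm to 1 M both free-energy barriers fall by 1.9 kcal/mol at 298.15 K (RT ln 24.46): in each reaction two molecules become one saddle point. The low modes' treatment after Grimme moves the first reaction's barrier by +0.2 and the second's by +0.4 kcal/mol in the last step, apart from the standard state.

For the hydrogen hand-over and the alkene insertion, adding zero-point energy moves the second reaction's barrier by -0.4 and the first reaction's by +1.3 kcal/mol: the second reaction's step is the lower by 1.7 kcal/mol. Bonds to hydrogen, counted off the drawings above, come in here: the first reaction has ten modes above 2,500 cm-1 in the two separate molecules and ten at the saddle point; the second has eight and seven; in both the first count equals the number of bonds to hydrogen atoms. C10-H10 is the bond to hydrogen that breaks in the allylamine reaction, and the modes above 2,500 cm-1 move the first reaction's barrier by -0.7 and the second's by -4.8 kcal/mol: the second reaction's part is the lower by 4.1 kcal/mol; all other modes together move the first's by +2.0 and the second's by +4.4 kcal/mol. Looking beyond the two drawings, the zero-point step is the lower where a hydrogen is among the atoms whose bonds form or break, as in 72 of 100 pairs of this kind. With its ring of four carbons, the enamine insertion has many relatives: among the 346 reactions from two molecules with no hydrogen among the atoms whose bonds form or break, whose changing bonds close a ring of four, the zero-point step has a median of +1.3 and its first and last tenth at +0.5 and +2.3 kcal/mol: the first reaction's, +1.3 kcal/mol, lies between these two tenths. In the allylamine reaction H10 goes from C10 to N2, and -0.4 kcal/mol is the second reaction's zero-point step; the 138 reactions from two molecules, where a hydrogen goes from carbon to nitrogen, have a median of -0.6, with the first tenth at -1.5 and the last at +0.2 kcal/mol: it lies between the two tenths. Back to the opening question on insertion against hydrogen hand-over: in electronic energy the second reaction's barrier is the higher by 1.3 kcal/mol; in free energy (low modes after Grimme, 1 M) the first reaction's is, by 2.2 kcal/mol: the order has turned round.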